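The groups at the reacting atoms can be read from the drawn reaction, `C/[N:4]=[N+:7](\C)[N-:5]C(=O)C(F)(F)F.C1C[CH:9]=[CH:8]O1>>C[N:4]1[N:7](C)[N:5](C(=O)C(F)(F)F)[C@@H:8]2OCC[C@H:9]12`. The step drawn here, read from left to right, is a 1,3-dipolar cycloaddition of an azimine to an alkene. In the azimine, N4 carries a methyl group and is double-bonded to N7, the middle atom of the chain. N7 carries a second methyl group and the formal positive charge. N5, at the other end of the chain, holds the formal negative charge and bears a trifluoroacetyl group through its carbonyl carbon. The alkene partner is a dihydrofuran, a five-membered ring of four carbons and one oxygen. Its double bond joins C9 and C8, and each of these two atoms carries one hydrogen. C8 is bonded to the ring oxygen, and C9 to a methylene carbon of the ring. The product side holds one neutral molecule with two fused five-membered rings. Two bonds are new: N4-C9 forms, and N5-C8 forms. N4-N7 drops to a single bond, and C9-C8 drops to a single bond. The new ring consists of N4, N7, N5, C8 and C9, and its three nitrogens stand in an unbroken row. The oxygen ring shares the C9-C8 bond with it. The formal charges on N7 and N5 are gone from the drawing. C8 and C9 are drawn as stereocentres in the product, each with one hydrogen. The energies are electronic, in the gas phase; both levels are run on one set of geometries, from B3LYP-D3(BJ)/def2-SVP; reaction energies are differences between the separate, relaxed molecules of the two sides. From M06-2X/def2-TZVP to ωB97M-V/def2-TZVP this step's reaction energy goes from -42.2 kcal/mol to -44.5 kcal/mol; that is a shift of -2.3 kcal/mol. Within the class, over 232 counted steps, the shift has a median of -2.1 kcal/mol, eight of ten from -2.6 kcal/mol to -1.2 kcal/mol; this step is among those counted and lies inside that span. As to a further step of the class, take 2.1 kcal/mol off its reaction energy at M06-2X/def2-TZVP to estimate the one at ωB97M-V/def2-TZVP; the margin is 0.9 kcal/mol (how far the span above reaches from its median); what the margin covers is the shift's spread among the counted steps, not the error of either level. Worked on this step, -42.2 kcal/mol less 2.1 kcal/mol makes -44.3 kcal/mol; at ωB97M-V/def2-TZVP the calculation gives -44.5 kcal/mol; the difference, 0.2 kcal/mol, is inside the margin.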